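Two bonds have to be made in `CC(=O)[CH:5]=[N+:3]=[N-:1].C[C:9]#[C:6]C=O>>CC(=O)[C@H:5]1[N:3]=[N:1][C:9](C)=[C:6]1C=O`: C5-C6 and N1-C9. The step drawn here, read from left to right, is a 1,3-dipolar cycloaddition of a diazo compound to an alkyne. The drawing has no bond that vanishes altogether: C5-N3 drops to a single bond, and C6-C9, drawn triple among the reactants, is drawn double in the ring.

In the diazo compound `CC(=O)[CH:5]=[N+:3]=[N-:1]`, C5 carries a hydrogen and an acetyl group and is doubly bonded to N3, and N3 in turn to the terminal N1. N3 bears the formal positive charge and N1 the formal negative one. In the alkyne `C[C:9]#[C:6]C=O`, C9 carries a methyl group and C6 a formyl group. In the drawn product `CC(=O)[C@H:5]1[N:3]=[N:1][C:9](C)=[C:6]1C=O`, a five-membered ring runs through C5, N3, N1, C9 and C6. The acetyl group stays on C5, now a stereocentre, the methyl group on C9 and the formyl group on C6, while N3-N1 is drawn double on both sides. The drawing pairs the diazo carbon with the carbon bearing the formyl group, and the terminal nitrogen with the carbon bearing the methyl group.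

What the drawing leaves open is the energetic course of the step: what the path costs and where along it the transition state stands. Two conventions apply from here on. The setting, unless another is named: electronic energy, B3LYP-D3(BJ)/def2-SVP, the gas phase, with a barrier measured from the complex of the two partners, and the bond orders are of Wiberg's kind, in the IAO basis.

The distances to read along the path are those of C5-C6 and N1-C9, each with its bond order beside it. The point at 26% of the stretch of the path in which the bonds change has an electronic energy at B3LYP-D3(BJ)/def2-SVP in the gas phase of 21.9 kcal/mol above the complex of the two partners, with 2.30 Å for C5-C6 (bond order 0.21), 2.37 Å for N1-C9 (0.18).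

Where does the transition state lie? The transition state comes at 35% of the stretch of the path in which the bonds change. What separates C5 from C6, and N1 from C9, at that point? The point at 35% of the stretch of the path in which the bonds change has an electronic energy at B3LYP-D3(BJ)/def2-SVP in the gas phase of 23.1 kcal/mol above the complex of the two partners, with 2.19 Å for C5-C6 (bond order 0.33), 2.27 Å for N1-C9 (0.28). How high is the barrier? The calculation gives a barrier of 23.1 kcal/mol above the complex of the two partners, in electronic energy at B3LYP-D3(BJ)/def2-SVP in the gas phase. Beside it stands a barrier of 24.8 kcal/mol above the complex of the two partners, in electronic energy at ωB97M-V/def2-TZVP//B3LYP-D3(BJ)/def2-SVP in the gas phase.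

How far have the two forming bonds come at the transition state? Early or late is judged here by the bond orders: on average the two forming bonds have come 29% of their way at the transition state (early under 40%, late over 60%), which makes it early; the place on the way, in per cent of the stretch, is a second measure. Along the path the bonds change in one stage.

Toward the close of the stretch, the labels to read are again C5-C6 and N1-C9. The point at 97% of the stretch of the path in which the bonds change has an electronic energy at B3LYP-D3(BJ)/def2-SVP in the gas phase of 25.3 kcal/mol below the complex of the two partners, with 1.54 Å for C5-C6 (bond order 0.97), 1.57 Å for N1-C9 (0.98). From the point at 97% of that stretch the energy has 11.2 kcal/mol yet to fall to the minimum at the product end of the path. The step as drawn carries a -36.5 kcal/mol reaction energy between the minima at the two ends of the path, in electronic energy at B3LYP-D3(BJ)/def2-SVP in the gas phase.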